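I start with the diene: `c1ccc(S/[CH:6]=[CH:1]/[CH:7]=[CH2:5])cc1`. Its chain runs C6, C1, C7, C5. C6 carries the phenylthio group. C5 is a bare methylene end. Now the partner: `FC(F)[CH:4]=[O:2]`. Its carbonyl joins C4 to O2, and C4 carries the difluoromethyl group. The reacting ends are C5 and C6 on one side, C4 and O2 on the other.

Two new bonds must form, and the ends can pair in two ways. Take this pairing: `c1ccc(S/[CH:6]=[CH:1]/[CH:7]=[CH2:5])cc1.FC(F)[CH:4]=[O:2]>>FC(F)[C@@H:4]1[CH2:5][CH:7]=[CH:1][C@H:6](Sc2ccccc2)[O:2]1`. Here C5-C4 forms and C6-O2 closes the ring. The sulfur and the ring oxygen end up on the same carbon. This pairing goes by the name meta. The other pairing is this one: `c1ccc(S/[CH:6]=[CH:1]/[CH:7]=[CH2:5])cc1.FC(F)[CH:4]=[O:2]>>FC(F)[C@H:4]1[C@H:6](Sc2ccccc2)[CH:1]=[CH:7][CH2:5][O:2]1`. Here C6-C4 forms and C5-O2 closes the ring. The phenylthio and difluoromethyl groups end up on adjacent ring carbons. This pairing goes by the name ortho. In both, C4-O2, C6-C1 and C7-C5 drop to single bonds, and C1-C7 rises to a double bond. Either way the drawn product is a six-membered ring with one oxygen. Each pairing comes in an endo and an exo form. That makes four paths from the same two molecules.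

The forecaster reasoned that the sulfur on C6 would push electron density towards C5. It reasoned that C5 should be the most nucleophilic carbon of the diene. The forecaster expected C4 to be the most electrophilic site of the aldehyde. The forecaster expected that the meta paths would have the lower barriers, because C5-C4 would join those two sites. The forecaster thought that a lone pair on the ring oxygen would give the meta paths a second advantage. The forecaster reasoned that the ortho pairing would fight the polarization of both partners. The forecaster expected that the endo meta path would have the lowest barrier, because the difluoromethyl carbon would come near the diene. It expected that the exo meta path would come next. The forecaster reasoned that the endo ortho path would put the phenylthio and difluoromethyl groups on the same face of the forming ring. It expected that the exo ortho path would place them trans. The forecaster expected that the endo ortho path would have the highest barrier of all.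

What follows is electronic energy at ωB97M-V/def2-TZVP on geometries from B3LYP-D3(BJ)/def2-SVP in the gas phase, with each barrier counted from the separated molecules, wherever nothing else is named.

On the four barriers, the blind forecast that the barriers would rise in the order the endo meta path, the exo meta path, the exo ortho path and the endo ortho path holds as far as the calculation tells them apart: in rising order of the barrier in electronic energy above the separated molecules at ωB97M-V/def2-TZVP//B3LYP-D3(BJ)/def2-SVP in the gas phase: the endo meta path, 13.2 kcal/mol; the exo meta path, 14.6 kcal/mol; the endo ortho path, 23.3 kcal/mol, and the exo ortho path, 23.6 kcal/mol, about the same.

I hold the meta pairing fixed and compare its two shapes. In the calculation, the endo meta path is favoured over the exo meta path, of the paths computed: the barrier in electronic energy above the separated molecules at ωB97M-V/def2-TZVP//B3LYP-D3(BJ)/def2-SVP in the gas phase of the endo meta path lies 1.4 kcal/mol below that of the exo meta path. Now I keep the endo shape and change the pairing: the barrier in electronic energy above the separated molecules at ωB97M-V/def2-TZVP//B3LYP-D3(BJ)/def2-SVP in the gas phase of the endo ortho path lies 10.1 kcal/mol above that of the endo meta path. Changing both the pairing and the shape, the barrier in electronic energy above the separated molecules at ωB97M-V/def2-TZVP//B3LYP-D3(BJ)/def2-SVP in the gas phase of the endo meta path lies 10.4 kcal/mol below that of the exo ortho path.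

Next I ask what the new bonds are doing at each saddle point. Bond orders are Wiberg bond orders in the IAO basis and charges are IAO charges, at B3LYP-D3(BJ)/def2-SVP.

I take endo meta. C5-C4 stands at 51% of its change in bond order at the transition state of the endo meta path, and C6-O2 stands at 19% of its change in bond order. At the transition state of the endo meta path, C5-C4 is further along than C6-O2, and the transition state of the endo meta path is early.

I repeat the reading for exo meta. C5-C4 stands at 49% of its change in bond order at the transition state of the exo meta path, and C6-O2 stands at 21% of its change in bond order. At the transition state of the exo meta path, C5-C4 is further along than C6-O2, and the transition state of the exo meta path is early.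

Now the ortho pairing, with its own two bonds. C6-C4 stands at 42% of its change in bond order at the transition state of the exo ortho path, and C5-O2 stands at 40% of its change in bond order. The transition state of the exo ortho path is central. C6-C4 stands at 46% of its change in bond order at the transition state of the endo ortho path, and C5-O2 stands at 40% of its change in bond order. The transition state of the endo ortho path is central.

Then the charges on the two atoms of the old carbonyl, path by path. I note a charge of 0.14 e on C4 at the transition state of the endo meta path and a charge of -0.51 e on O2. Beside these I set a charge of 0.13 e on C4 at the transition state of the exo meta path and a charge of -0.50 e on O2. For the ortho pairing I write down a charge of 0.10 e on C4 at the transition state of the exo ortho path and a charge of -0.41 e on O2. I add a charge of 0.11 e on C4 at the transition state of the endo ortho path and a charge of -0.43 e on O2.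

Does the charge on C4 at the transition state go along with the barrier here?

Among the four paths, in every pair that differs in both, the lower barrier in electronic energy above the separated molecules at ωB97M-V/def2-TZVP//B3LYP-D3(BJ)/def2-SVP in the gas phase goes with the more positive charge on C4 at the transition state; in two further pairs the barrier differs though that charge does not.

And the charge on O2 at the transition state?

Among the four paths, in every pair that differs in both, the lower barrier in electronic energy above the separated molecules at ωB97M-V/def2-TZVP//B3LYP-D3(BJ)/def2-SVP in the gas phase goes with the more negative charge on O2 at the transition state; in one further pair the barrier differs though that charge does not.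

Now the reaction energies. In rising order of the reaction energy in electronic energy between the separate, relaxed molecules of the two sides at ωB97M-V/def2-TZVP//B3LYP-D3(BJ)/def2-SVP in the gas phase: the exo meta path, -33.9 kcal/mol, and the endo meta path, -33.2 kcal/mol, about the same; the exo ortho path, -30.6 kcal/mol, and the endo ortho path, -30.2 kcal/mol, about the same.

Does the reaction energy go along with the barrier here?

Among the four paths, in every pair that differs in both, the lower barrier in electronic energy above the separated molecules at ωB97M-V/def2-TZVP//B3LYP-D3(BJ)/def2-SVP in the gas phase goes with the lower reaction energy between the separate, relaxed molecules of the two sides; in one further pair the barrier differs though the reaction energy does not.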